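I start with what is drawn. One molecule is `CC(=O)/[CH:5]=[N+:2](/C)[O-:1]`. Its oxygen O1 carries a formal negative charge and its nitrogen N2 a formal positive one. N2 also bears a methyl group. C5 is drawn with a double bond to N2, holds one hydrogen, and has an acetyl group next to it.

The other molecule is `NC(=O)[CH:8]=[CH2:7]`. C7 is a methylene end. C8 carries one hydrogen and the primary amide group. C7 and C8 are joined by a double bond.

The product is `CC(=O)[C@H:5]1[N:2](C)[O:1][C@H:8](C(N)=O)[CH2:7]1`. I trace its ring: C5, N2, O1, C8, C7, and back to C5. That is a ring of five atoms as drawn. The acetyl group is still on C5, the methyl group still on N2, the amide group still on C8.

Now I list the bonds. C5-C7 forms. O1-C8 forms. C5-N2 drops to a single bond. C7-C8 drops to a single bond. The formal charges on O1 and N2 are gone in the product. Two new stereocentres appear, at C5 and at C8. The arrangement calculated is the endo one, and the reacting atoms form a ring of five atoms at the saddle point.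

What is open? Where on the path does the transition state lie? Does the path run through an intermediate? How high is the barrier? Where do the two new bonds stand at each end of the stretch?

I need conventions to go on. On energies: what follows is electronic energy at B3LYP-D3(BJ)/def2-SVP in the gas phase wherever nothing else is named, with each barrier counted from the complex of the two partners. On bonding: the bond orders are of Wiberg's kind, in the IAO basis.

I go to the reactant end and look at the two gaps that have to close, the one at the methylene end and the one at the oxygen. In the calculation, at 2% of the stretch of the path in which the bonds change the electronic energy at B3LYP-D3(BJ)/def2-SVP in the gas phase is 3.8 kcal/mol above the complex of the two partners, with C5-C7 at 2.66 Å (bond order 0.07), O1-C8 at 2.56 Å (0.06).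

Next I want the shape of the whole route. The computed profile settles the matter of an intermediate: the path runs in one stage.

Now the top. I ask where it stands within the stretch. By the calculation, the transition state comes at 49% of the stretch of the path in which the bonds change. I look at the same two contacts there, carbon to carbon and oxygen to carbon: at 49% of the stretch of the path in which the bonds change the electronic energy at B3LYP-D3(BJ)/def2-SVP in the gas phase is 14.4 kcal/mol above the complex of the two partners, with C5-C7 at 2.04 Å (bond order 0.47), O1-C8 at 2.13 Å (0.33). As for its character, judged by how far the bond changes have come, the transition state is central.

Then the timing of each new bond, taken one at a time. For the carbon-carbon contact, C5-C7 reaches half of its change at 50% of the stretch of the path in which the bonds change. For the oxygen-carbon contact, O1-C8 reaches half of its change at 61% of that stretch.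

Now the height. The path's own top corresponds to a barrier in electronic energy above the complex of the two partners at B3LYP-D3(BJ)/def2-SVP in the gas phase that comes to 14.4 kcal/mol. On the same geometries, a second level yields a barrier in electronic energy above the complex of the two partners at ωB97M-V/def2-TZVP//B3LYP-D3(BJ)/def2-SVP in the gas phase that comes to 16.8 kcal/mol.

One thing is left: the product end. I look at the ring once more, at the two bonds that close it, and at the energy there. Here at 98% of the stretch of the path in which the bonds change the electronic energy at B3LYP-D3(BJ)/def2-SVP in the gas phase is 9.8 kcal/mol below the complex of the two partners, with C5-C7 at 1.58 Å (bond order 0.93), O1-C8 at 1.57 Å (0.85).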